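Which bonds have to be made and broken in `CC(=O)[C:9]#[N+:5][O-:6].CC(C)[C:7]#[CH:2]>>CC(=O)[c:9]1[n:5][o:6][c:7](C(C)C)[cH:2]1`, and how far does the barrier of this step depend on the kind of calculation?

As drawn, from left to right, this step is a 1,3-dipolar cycloaddition of a nitrile oxide to an alkyne.

Two bonds have to be made: C9-C2 and O6-C7. None has to be broken outright. C9-N5 drops to a double bond, and C2-C7 drops to a double bond as well. N5-O6 is drawn as a single bond on both sides of the arrow.

Now take the two molecules in turn. The nitrile oxide `CC(=O)[C:9]#[N+:5][O-:6]` holds the three-atom chain C9, N5, O6. C9 is triply bonded to N5, N5 carries the formal positive charge, and O6 carries the formal negative charge. Beyond the chain, C9 bears an acetyl group, attached through its carbonyl carbon. The alkyne `[CH:2]#[C:7]C(C)C` is a terminal one: C2 bears a single hydrogen, and C7 bears an isopropyl group, with the triple bond running between them.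

The reaction as drawn pairs the ends of these two units in one particular way. The carbon end of the chain, C9, bonds to the hydrogen-bearing C2, and the oxygen end, O6, bonds to C7, the carbon with the isopropyl group.

In the product `CC(=O)[c:9]1[cH:2][c:7](C(C)C)[o:6][n:5]1`, the new bonds close a five-membered ring of C9, N5, O6, C7 and C2. The acetyl group now stands on a ring carbon, C9, the isopropyl group stands on the ring carbon next to oxygen, C7, and C2 is the one ring carbon with a hydrogen. N5 and O6 carry no formal charge.

Geometries from B3LYP-D3(BJ)/def2-SVP; on them electronic energies in the gas phase, barriers from the separated molecules.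

This step's barrier is 4.1 kcal/mol at B3LYP-D3(BJ)/def2-SVP and 9.5 kcal/mol at ωB97M-V/def2-TZVP: it moves by +5.4 kcal/mol.

The class's own record, 107 steps computed alike: a median move of +4.4 kcal/mol, eight of ten from +3.4 kcal/mol to +6.1 kcal/mol: this step lies inside that span.

Add the class's median to a barrier at B3LYP-D3(BJ)/def2-SVP: in eight of ten or more of these steps the sum lay within 1.7 kcal/mol of the barrier at ωB97M-V/def2-TZVP; on a next step of the class allow for as much.

Held against this step: the sum, 8.5 kcal/mol, lies 1.0 kcal/mol from the barrier at ωB97M-V/def2-TZVP, 9.5 kcal/mol: inside the allowance.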